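Exam question: describe the path of `c1ccc(Oc2cnc[c:3]([N:5]=[N+:1]=[N-:8])[n:4]2)cc1>>c1ccc(Oc2cnc[c:3]3[n:5][n:1][n:8][n:4]23)cc1` from the reactant end to the product end, with its barrier and the place of its transition state.

One bond has to be made, N4-N8, and as drawn none has to be broken. As drawn, from left to right, this step is an azide-tetrazole ring closure. The reactant `[N-:8]=[N+:1]=[N:5][c:3]1cncc(Oc2ccccc2)[n:4]1` has two separate rings, a six-membered ring with two nitrogens and a phenyl ring joined to it through an oxygen atom. N4 is one of the two ring nitrogens; it is bonded to C3 and to the carbon that bears the phenoxy group. C3 bears the azide group, a chain of three nitrogens in which N5 is bonded to C3, N1 stands in the middle with a positive formal charge and N8 is the end atom with a negative formal charge. Bonding N8 to N4 closes a ring of five atoms: C3, N5, N1, N8 and N4. The product `c1ccc(Oc2cncc3nnnn23)cc1` has that five-membered ring fused to the six-membered ring, three rings in all, and it carries no formal charges as drawn. The phenoxy group takes part in none of the bonds that change as drawn.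

Two conventions apply from here on. Unless the sentence names something else, read every energy as electronic energy at B3LYP-D3(BJ)/def2-SVP in the gas phase and every barrier as measured from the minimum at the reactant end of the path. Bond orders are Wiberg bond orders in the IAO basis. Along the path the bonds change in one stage.

The bond to look at along the path is N4-N8, between the ring atom N4 and the azide atom N8. Once 23% of the stretch of the path in which the bonds change lies behind, the electronic energy at B3LYP-D3(BJ)/def2-SVP in the gas phase has come to 20.6 kcal/mol above the minimum at the reactant end of the path; N4-N8 measures 2.20 Å (bond order 0.21).

Where does the transition state lie? The transition state lies at 56% of the stretch of the path in which the bonds change.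

How high is the barrier? The calculation arrives at a barrier that comes to 24.7 kcal/mol in electronic energy above the minimum at the reactant end of the path at B3LYP-D3(BJ)/def2-SVP in the gas phase. Beside it stands a barrier that comes to 23.2 kcal/mol in electronic energy above the minimum at the reactant end of the path at ωB97M-V/def2-TZVP//B3LYP-D3(BJ)/def2-SVP in the gas phase.

How far has the bond change come at the transition state? Judged by how far the bond change has come at the transition state, 45% (under 40% early, over 60% late), the transition state is central; the per cent of the stretch says where it lies on the way, which is another measure.

Where on the path is the change in N4-N8 halfway done? N4-N8 is half changed at 60% of the stretch of the path in which the bonds change.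

On the far side of the saddle point, N4-N8 is again the bond to look at. Once 97% of the stretch of the path in which the bonds change lies behind, the electronic energy at B3LYP-D3(BJ)/def2-SVP in the gas phase has come to 14.9 kcal/mol above the minimum at the reactant end of the path; N4-N8 measures 1.41 Å (bond order 1.11). The point at 97% of that stretch is not the path's end: its energy stands 4.9 kcal/mol above the minimum at the product end of the path. The step carries a 10.0 kcal/mol reaction energy in electronic energy between the minima at the two ends of the path at B3LYP-D3(BJ)/def2-SVP in the gas phase.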